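`CC(C)/[CH:4]=[S+:1]/[O-:7].C/[CH:3]=[CH:6]/C(F)(F)F>>CC(C)[C@H:4]1[S:1][O:7][C@H:6](C(F)(F)F)[C@H:3]1C`

`CC(C)/[CH:4]=[S+:1]/[O-:7].C/[CH:3]=[CH:6]/C>>CC(C)[C@@H:4]1[S:1][O:7][C@@H:6](C)[C@@H:3]1C`

One class holds both reactions shown: taken from left to right as drawn, either one is a 1,3-dipolar cycloaddition of a sulfine (a thiocarbonyl oxide) to an alkene.

Same sulfine on the left in both reactions: C4, bearing an isopropyl group, is doubly bonded to S1, and S1 holds O7, with a formal plus on S1 and a formal minus on O7. Its partner on the left is an alkene with the double bond between C3 and C6 and a methyl group on C3. The right-hand side of each reaction is one neutral molecule, a saturated ring of five atoms running S1, O7, C6, C3, C4 and back to S1. New bonds, the same pair in both reactions: C4-C3 forms and O7-C6 forms. C4-S1 drops to a single bond, and C3-C6 drops to a single bond. The one group that changes is the one on C6: the trifluoromethyl member has a trifluoromethyl group there, the methyl member a methyl group. On the left-hand side that group sits directly on C6, an alkene carbon and an atom whose bonds change. On the right-hand side C6 is a ring carbon joined to O7 and C3, so the group sits directly on one end of the new O7-C6 bond.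

In the solvent model no structure is relaxed again: reactants and products stand as optimised in the gas phase; what is compared throughout is the electronic reaction energy at B3LYP-D3(BJ)/def2-SVP; two reaction energies within 1.0 kcal/mol of each other are too close to call; otherwise the more negative one is named as the lower; one definition serves both members: right-hand side less left-hand side, taken between the separate, relaxed molecules of the two sides.

In the gas phase, -42.7 kcal/mol is computed as the reaction energy of the trifluoromethyl member, -43.7 kcal/mol as that of the methyl member; the two differ by 1.0 kcal/mol: too close to call.

In a conductor-like polarizable continuum model of acetonitrile the trifluoromethyl member shows a reaction energy of -39.3 kcal/mol, the methyl member one of -41.2 kcal/mol; the methyl member's reaction energy is the lower of the two, by 1.9 kcal/mol.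

Run the methyl member's reaction forwards and the trifluoromethyl member's backwards, on paper: the energy of that exchange is the methyl member's reaction energy less the trifluoromethyl member's.

The trifluoromethyl member's reaction energy shifts by +3.4 kcal/mol between the gas phase and the conductor-like model of acetonitrile; the methyl member's shifts by +2.5 kcal/mol; with its sign, the difference is -1.0 kcal/mol before and -1.9 kcal/mol after the change, 0.9 kcal/mol apart.

For this class the count runs over 480 pairs, which draw on 376 reactions: 0.6 kcal/mol is the median size of a difference's change, 3.4 kcal/mol that of a reaction energy's shift; in eight pairs out of ten the change is 1.1 kcal/mol or less; of 374 pairs with a lower member in the gas phase, that member is still the lower in the conductor-like model of acetonitrile in 338, the other one in none, and the call is too close in 36; the pairs counted for the class include this pair.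

Looking ahead to the next pair of this class, estimate the difference in the conductor-like model of acetonitrile by the one in the gas phase; eight times out of ten the two lie within 1.1 kcal/mol; the ranking is kept in 338 of 374 ranked pairs; one reaction energy alone shifts by 3.4 kcal/mol in the median, at least double the 0.6 kcal/mol of a difference; the accuracy of the continuum model is not what these counts test.

This pair's own difference changes by 0.9 kcal/mol between the two settings, within the rule's 1.1 kcal/mol; in the gas phase no lower member can be named, while in the conductor-like model of acetonitrile the methyl member lies lower.

How often such an estimate holds was counted on some computed cases of the class; for further cases it may hold less often.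

Oxidised sulfur needs a larger basis than def2-SVP. B3LYP-D3(BJ)/def2-SVP puts the gas-phase reaction energies too low: on the same geometries ωB97M-V/def2-TZVP gives -33.4 kcal/mol for the trifluoromethyl member and -35.7 kcal/mol for the methyl member. By those values the methyl member has the lower reaction energy.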